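Take a look at what sits on the reacting atoms in `C/[N+:3]([CH2-:6])=[CH:5]\[C:4](C)=O.Br[C:7]#[CH:2]>>C[N:3]1[CH2:6][C:7](Br)=[CH:2][C@@H:5]1[C:4](C)=O`: C5 carries one hydrogen and an acetyl group, whose carbonyl carbon is C4; C6 is a methylene end with a formal negative charge; C7 bears a bromine, and C2 bears a hydrogen. The step drawn here, read from left to right, is a 1,3-dipolar cycloaddition of an azomethine ylide to an alkyne. What is each molecule on the left? You have `[CH2-:6]/[N+:3](C)=[CH:5]/[C:4](C)=O`, where N3 carries the formal positive charge, a methyl group and C6, and is joined to C5 by a double bond. Beside it stands `[CH:2]#[C:7]Br`, bromoacetylene, with a triple bond between C7 and C2. And on the right? The product `C[C:4](=O)[C@H:5]1[CH:2]=[C:7](Br)[CH2:6][N:3]1C` is a neutral molecule holding a five-membered ring with one nitrogen in it. Which bonds are new? C5-C2 forms and C6-C7 forms, two bonds in the same step. Which bonds are gone? None is drawn as broken. On the product side, C2-C7 is a double bond, and N3 has three single bonds and no formal charge. What about C5 there? It has four different partners, namely hydrogen, C4, C2 and N3, and the product is drawn with one configuration at that carbon. Only the level of the energy changes: the geometries are those of B3LYP-D3(BJ)/def2-SVP; reaction energies are differences between the separate, relaxed molecules of the two sides; the comparison is of electronic energies in the gas phase. At M06-2X/def2-TZVP this step's reaction energy is -76.0 kcal/mol; at ωB97M-V/def2-TZVP it is -82.0 kcal/mol: a shift of -6.0 kcal/mol. In this class, with 482 steps counted, the shift has a median of -5.5 kcal/mol, eight of ten from -6.7 kcal/mol to -4.3 kcal/mol; this step, one of those counted, lies inside that span. On a further step of the class, the estimate of the reaction energy at ωB97M-V/def2-TZVP is the value at M06-2X/def2-TZVP less 5.5 kcal/mol, with a margin of 1.2 kcal/mol (how far the span above reaches from its median); the margin tells how well the one level can stand in for the other in this class, not how accurate either is. Worked on this step, -76.0 kcal/mol less 5.5 kcal/mol makes -81.5 kcal/mol, where ωB97M-V/def2-TZVP gives -82.0 kcal/mol, 0.5 kcal/mol away, inside the margin.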